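In `C[N+:7](=[CH2:2])[CH-:6]/[C:8](C)=[C:9](/c1ccoc1)[CH3:4]>>C[N:7]([CH3:2])/[CH:6]=[C:8](/C)[C:9](c1ccoc1)=[CH2:4]`, H4 sits on C4, a methyl carbon attached to C9, and C9 also bears a furan ring. C8, joined to C9 by the drawn double bond, carries a methyl group and is bonded to C6, the carbon with the formal negative charge. C6 is bonded to N7, which has the formal positive charge, a methyl group and a double bond to the methylene carbon C2.

The step drawn here, read from left to right, is a [1,6] shift of hydrogen from a methyl group, cis to the dipole on the far carbon of the vinyl group, to the methylene end of a vinyl azomethine ylide, giving an N-methyl-1-aminodiene.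

In the drawing, H4-C2 forms and H4-C4 breaks. C4-C9 and C8-C6 each rise to a double bond, C9-C8 and N7-C2 each drop to a single bond, and both formal charges are gone from the product.

The saddle point and the minima on both sides were optimised at B3LYP-D3(BJ)/def2-SVP, and every other level here is a single point on those geometries. How high is the barrier of this hydrogen shift at each level? How far does the number differ from one level to the next? What reaction energy does each level assign to the step?

The level is B3LYP-D3(BJ)/def2-SVP in the gas phase, the energies are given in electronic energy and a barrier is counted from the minimum at the reactant end of the path, unless something else is named.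

The shifts come ahead of the barriers themselves, each counted from the geometry's own level. Going from B3LYP-D3(BJ)/def2-SVP to B3LYP/6-31G(d)//B3LYP-D3(BJ)/def2-SVP, in electronic energy in the gas phase, moves the barrier, counted from the minimum at the reactant end of the path, by 0.3 kcal/mol: the two values count as about the same. The next single point changes the basis set alone. Going from B3LYP-D3(BJ)/def2-SVP to B3LYP-D3(BJ)/def2-TZVP//B3LYP-D3(BJ)/def2-SVP, in electronic energy in the gas phase, raises the barrier, counted from the minimum at the reactant end of the path, by 2.0 kcal/mol. Three levels remain, each with another functional and another basis set. Going from B3LYP-D3(BJ)/def2-SVP to M06-2X/6-311+G(d,p)//B3LYP-D3(BJ)/def2-SVP, in electronic energy in the gas phase, raises the barrier, counted from the minimum at the reactant end of the path, by 2.2 kcal/mol. Next, going from B3LYP-D3(BJ)/def2-SVP to PBE0-D3(BJ)/def2-TZVP//B3LYP-D3(BJ)/def2-SVP, in electronic energy in the gas phase, moves the barrier, counted from the minimum at the reactant end of the path, by 0.3 kcal/mol: the two values count as about the same. Finally, going from B3LYP-D3(BJ)/def2-SVP to ωB97X-D/def2-TZVP//B3LYP-D3(BJ)/def2-SVP, in electronic energy in the gas phase, raises the barrier, counted from the minimum at the reactant end of the path, by 2.0 kcal/mol.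

Now the barriers themselves, in the same order of levels. One set of structures, the saddle point and the minima on both sides as optimised at B3LYP-D3(BJ)/def2-SVP, gives a barrier in electronic energy above the minimum at the reactant end of the path in the gas phase of 3.5 kcal/mol at B3LYP-D3(BJ)/def2-SVP, 3.8 kcal/mol at B3LYP/6-31G(d), 5.5 kcal/mol at B3LYP-D3(BJ)/def2-TZVP, 5.7 kcal/mol at M06-2X/6-311+G(d,p), 3.8 kcal/mol at PBE0-D3(BJ)/def2-TZVP and 5.5 kcal/mol at ωB97X-D/def2-TZVP.

The reaction energies stand in that order too. The step carries a -21.9 kcal/mol reaction energy in electronic energy between the minima at the two ends of the path at B3LYP-D3(BJ)/def2-SVP in the gas phase. The next two single points yield a -23.4 kcal/mol reaction energy in electronic energy between the minima at the two ends of the path at B3LYP/6-31G(d)//B3LYP-D3(BJ)/def2-SVP in the gas phase and a -21.4 kcal/mol reaction energy in electronic energy between the minima at the two ends of the path at B3LYP-D3(BJ)/def2-TZVP//B3LYP-D3(BJ)/def2-SVP in the gas phase. The remaining three yield a -25.0 kcal/mol reaction energy in electronic energy between the minima at the two ends of the path at M06-2X/6-311+G(d,p)//B3LYP-D3(BJ)/def2-SVP in the gas phase, a -21.0 kcal/mol reaction energy in electronic energy between the minima at the two ends of the path at PBE0-D3(BJ)/def2-TZVP//B3LYP-D3(BJ)/def2-SVP in the gas phase and a -25.2 kcal/mol reaction energy in electronic energy between the minima at the two ends of the path at ωB97X-D/def2-TZVP//B3LYP-D3(BJ)/def2-SVP in the gas phase.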